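`CC(C)(C)/[CH:5]=[CH:8]\[CH2:9][N:1]=[N+:7]=[N-:2]>>CC(C)(C)[C@H:5]([CH:8]=[CH2:9])[N:2]=[N+:7]=[N-:1]`

`c1ccc(/[CH:5]=[CH:8]\[CH2:9][N:1]=[N+:7]=[N-:2])nc1>>c1ccc([C@@H:5]([N:2]=[N+:7]=[N-:1])[CH:8]=[CH2:9])nc1`

The pair shown is made of two reactions of a single class: from left to right as drawn, a [3,3]-sigmatropic shift of an allylic azide (Winstein rearrangement) each time.

The tert-butyl member and the 2-pyridyl member share one reacting frame. On the left-hand side of each stands an allylic azide: the azide group is joined through N1 to the methylene carbon C9, C9 is joined to C8, and C8 carries a double bond to C5. On the right-hand side stands an isomeric azide, joined to carbon through N2, the atom that is terminal on the left-hand side. That carbon is C5, which now bears the azide group, a hydrogen, the varied group and a vinyl group made up of C8 and C9. The right-hand side has the new N2-C5 bond, and the N1-C9 bond is lost. C8-C5 drops to a single bond, and C9-C8 rises to a double bond. N1 is now the terminal nitrogen, and C5 is a stereocentre.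

The one changed group is a tert-butyl group in the tert-butyl member and a 2-pyridyl group in the 2-pyridyl member. On both sides it sits directly on C5, an atom whose bonds change: on the left-hand side as a substituent of the alkene, and on the right-hand side on the carbon that bears the azide group.

Right-hand side less left-hand side, taken between the reactant and the product, each at its lowest located minimum: that is either member's reaction energy; the reaction energies compared are electronic ones, from the single level B3LYP-D3(BJ)/def2-SVP; which member has the lower, that is the more negative, reaction energy is said only for differences above 1.0 kcal/mol; structures are not part of the comparison: reactants and products are the gas-phase ones in both media.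

For the reaction energy in the gas phase the calculation returns -3.2 kcal/mol for the tert-butyl member and 5.2 kcal/mol for the 2-pyridyl member: a difference of 8.4 kcal/mol, and the tert-butyl member lies lower.

The tert-butyl member has a reaction energy of -3.0 kcal/mol in a conductor-like polarizable continuum model of toluene, the 2-pyridyl member one of 4.8 kcal/mol, so that the tert-butyl member lies 7.8 kcal/mol lower.

The difference, the 2-pyridyl member's reaction energy less the tert-butyl member's, is what a formal exchange would cost or give: the 2-pyridyl member's reaction forwards together with the tert-butyl member's backwards.

The shifts from the gas phase to the conductor-like model of toluene are +0.2 kcal/mol (the tert-butyl member) and -0.4 kcal/mol (the 2-pyridyl member); that takes the difference from +8.4 kcal/mol to +7.8 kcal/mol: a change of 0.6 kcal/mol.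

In this class, where 71 pairs of 50 reactions are counted, by size, reaction energies shift by 0.4 kcal/mol in the median and differences change by 0.4 kcal/mol; eight in ten differences change by no more than 0.8 kcal/mol; ranking is possible in the gas phase for 51 pairs: in the conductor-like model of toluene the ranking comes out the same in 49, opposite in none, too close to call in 2; that count includes this pair.

In the case of one more pair from this class, the difference in the gas phase serves as the estimate in the conductor-like model of toluene, to within 0.8 kcal/mol eight times out of ten; the ranking is kept in 49 of 51 ranked pairs; for a single reaction energy the median shift, 0.4 kcal/mol, is not above the 0.4 kcal/mol by which a difference changes; agreement between the two settings is counted; the accuracy of the continuum model is a separate matter.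

Held against that rule, this pair's difference changes by 0.6 kcal/mol, within the rule's 0.8 kcal/mol; and the tert-butyl member keeps the lower reaction energy from the gas phase to the conductor-like model of toluene.

How often such an estimate holds was counted on some computed cases of the class; for further cases it may hold less often.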